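A: Start from the drawing, `COC(=O)O[C:4]([CH2:9][O:1][CH:8]=[CH2:6])=[CH2:5]`. O1 is an ether oxygen between the methylene C9 and the vinyl carbon C8, and C8 is doubly bonded to the terminal methylene C6. C9 hangs on C4, which is doubly bonded to the terminal methylene C5 and also carries the methyl carbonate group through oxygen.

B: And the product?

A: `COC(=O)O[C:4](=[CH2:9])[CH2:5][CH2:6][CH:8]=[O:1]`. C6-C5 forms and O1-C9 breaks. C8-O1 rises to a double bond and gives the aldehyde, and C9-C4 rises to a double bond. C6-C8 drops to a single bond, and C4-C5 drops to a single bond. The carbonate stays on C4 throughout.

B: So O1, C8, C6, C5, C4 and C9 close a loop. What shape does it take at the saddle point?

A: The reacting atoms form a ring of six atoms there, and the shape is a boat.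

B: What would one say from the structures alone?

A: The forecaster reasoned that the boat should cost something extra. It thought the oxygen substituent on C4 should steady positive character growing at that carbon, and it expected the barrier to come down for that reason, but the premise is mistaken: an allyl unit carries such charge on its ends, here C9 and C5, not on its middle carbon. The forecaster argued that such rearrangements would be somewhat dissociative, so the oxygen-carbon bond was expected to change before the carbon-carbon bond. It assumed a strongly exothermic step, so the transition state should be early. The forecaster pictured a single pass over one saddle point, so the path should run in one stage.

B: Fix the conventions before any values.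

A: For the energies, the level is B3LYP-D3(BJ)/def2-SVP in the gas phase and the energies are given in electronic energy, unless something else is named; a barrier is counted from the minimum at the reactant end of the path. For the bonds, by bond order is meant the Wiberg bond order in the IAO basis.

B: Where do the two methylene ends C6 and C5 stand near the start of the stretch, and what does the ether link look like there?

A: In the calculation, 5% into the stretch of the path in which the bonds change, the electronic energy at B3LYP-D3(BJ)/def2-SVP in the gas phase stands at 17.7 kcal/mol above the minimum at the reactant end of the path; C6-C5 is 2.70 Å long (bond order 0.04), O1-C9 is 1.48 Å long (0.87).

B: Now the same pair of contacts in the neighbourhood of the top.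

A: There, 49% into that stretch the energy stands at 31.3 kcal/mol; C6-C5 is 2.28 Å long (bond order 0.41), O1-C9 is 1.99 Å long (0.34).

B: How high is the top itself?

A: The path's summit corresponds to a 32.0 kcal/mol barrier in electronic energy above the minimum at the reactant end of the path at B3LYP-D3(BJ)/def2-SVP in the gas phase. A single-point energy on the same geometries yields a 36.9 kcal/mol barrier in electronic energy above the minimum at the reactant end of the path at ωB97M-V/def2-TZVP//B3LYP-D3(BJ)/def2-SVP in the gas phase.

B: And against the height?

A: The blind forecast of 26.0 kcal/mol for the barrier in electronic energy above the minimum at the reactant end of the path at B3LYP-D3(BJ)/def2-SVP in the gas phase lies 6.0 kcal/mol under the calculated value.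

B: Where on the stretch does the saddle point fall?

A: By the computed bond changes, the transition state lies at 43% of the stretch of the path in which the bonds change. As to that position, the blind forecast that the transition state would be early does not hold: judged by how far the bond changes have come, the transition state is central.

B: What about the sequence of the two bonds?

A: Turning to the sequence: the forecast that O1-C9 would change before C6-C5 along the path has the numbers leaning its way: they put O1-C9 ahead, though not by enough on every measure for a firm call.

B: That leaves the course of the path as a whole.

A: The forecast that the path would run in one stage holds: the path has a single stage.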